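`[CH2:3]=[N+:6]=[N-:9].c1coc([C:1]#[CH:8])n1>>c1coc([C:1]2=[CH:8][CH2:3][N:6]=[N:9]2)n1`

`[CH2:3]=[N+:6]=[N-:9].N#CC[C:1]#[CH:8]>>N#CC[C:1]1=[CH:8][CH2:3][N:6]=[N:9]1`

The two reactions shown share their class: either one, taken from left to right as drawn, is a 1,3-dipolar cycloaddition of a diazo compound to an alkyne.

Same in the oxazol-2-yl member and the cyanomethyl member: diazomethane stands on the left-hand side, with C3 as its carbon, N6 as its central nitrogen and N9 as its end nitrogen. Next to it stands an alkyne with the triple bond C8-C1, where C8 carries a hydrogen and C1 carries the group. The right-hand side is a single molecule in each case, with a five-membered ring running C1, C8, C3, N6, N9 and back to C1. Two bonds are new there: C3-C8 forms, joining the diazomethane carbon to the alkyne carbon with the hydrogen, and N9-C1 forms, joining the end nitrogen to the alkyne carbon with the group. C8-C1 is a double bond on the right, C3-N6 drops to a single bond, and the formal charges on N6 and N9 are gone. The one changed group is the substituent on C1. The oxazol-2-yl member has an oxazole ring there, bonded through the carbon between its oxygen and its nitrogen; the cyanomethyl member has a cyanomethyl group, bonded through its methylene carbon. On both sides that group sits directly on C1, one of the atoms whose bonds change.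

What is compared throughout is the reaction energy at B3LYP-D3(BJ)/def2-SVP in the gas phase; two reaction energies within 1.0 kcal/mol of each other are too close to call; otherwise the more negative one is named as the lower; reactants and products keep the structures optimised at B3LYP-D3(BJ)/def2-SVP, where their harmonic frequencies are computed as well; right-hand side less left-hand side, taken between the separate, relaxed molecules of the two sides: that is either member's reaction energy; free energy is meant at 298.15 K, with each molecule as an ideal gas at 1 atm; where two molecules become one, the free motion of two is traded for vibration in one, and the entropy so lost puts the reaction energy in free energy above the electronic one.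

The reaction energies in electronic energy are -57.3 kcal/mol (the oxazol-2-yl member) and -58.7 kcal/mol (the cyanomethyl member): a difference of 1.4 kcal/mol, and the cyanomethyl member lies lower.

For the reaction energy in free energy the calculation returns -40.0 kcal/mol for the oxazol-2-yl member and -41.3 kcal/mol for the cyanomethyl member; the two differ by 1.3 kcal/mol, with the cyanomethyl member the lower.

On paper, the cyanomethyl member's reaction forwards and the oxazol-2-yl member's backwards add up to an exchange, whose energy is the cyanomethyl member's reaction energy less the oxazol-2-yl member's.

Between electronic energy and free energy the shifts in reaction energy are +17.3 kcal/mol for the oxazol-2-yl member, +17.4 kcal/mol for the cyanomethyl member; the difference between the two changes by 0.1 kcal/mol, from -1.4 kcal/mol to -1.3 kcal/mol.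

In this class, where 566 pairs of 491 reactions are counted, one reaction energy shifts by 17.7 kcal/mol and a pair's difference by 0.6 kcal/mol (median sizes); in eight pairs out of ten the difference changes by 1.3 kcal/mol at most; 448 pairs can be ranked in electronic energy, and in free energy the ranking is unchanged in 392, reversed in none and lost, as too close, in 56; this pair was itself counted for the class.

For one more pair from the class, the difference in electronic energy serves as the estimate in free energy, to within 1.3 kcal/mol eight times out of ten; the ranking is kept in 392 of 448 ranked pairs; single reaction energies are shifted at least twice as much, 17.7 kcal/mol against 0.6 kcal/mol in the median; the accuracy of the harmonic treatment is not what these counts test.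

Held against that rule, this pair's difference changes by 0.1 kcal/mol, within the rule's 1.3 kcal/mol; the cyanomethyl member stays the lower member, in electronic energy and in free energy.

How often such an estimate holds was counted on some computed cases of the class; for further cases it may hold less often.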